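`CCC[C@@H:8]([SiH3:9])[C:2](C)=[O:7]>>CCC/[CH:8]=[C:2](\C)[O:7][SiH3:9]`

`C[C:2](=[O:7])[C@@H:8](c1ccncc1)[SiH3:9]>>C/[C:2]([O:7][SiH3:9])=[CH:8]\c1ccncc1`

Each of the two reactions drawn here, read from left to right, is a 1,3-shift of a silyl group from carbon to oxygen.

Both the propyl member and the 4-pyridyl member share the same reacting core: a methyl ketone in which C2 is the carbonyl carbon, double-bonded to O7 and carrying a methyl group, with C8 as its neighbour. C8 holds a hydrogen and the silyl group, whose silicon is Si9. In both reactions Si9-O7 forms and Si9-C8 breaks. In the same step C2-O7 drops to a single bond and C8-C2 rises to a double bond. The one group that differs is the remaining substituent on C8: a straight chain of three carbons in the propyl member, a pyridine ring in the 4-pyridyl member. This group sits directly on a reacting atom, C8, the carbon at which Si9-C8 breaks. The 4-pyridyl group is a six-membered ring with one nitrogen, joined through the ring carbon opposite that nitrogen. Each product is a silyl enol ether: O7 carries the silyl group, C2 carries O7 and the methyl group, and C8 carries a hydrogen and the group that varies.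

Either member's barrier starts from the reactant at its lowest located minimum; no lower barrier is named where the two lie within 1.0 kcal/mol; the numbers compared are electronic energies at B3LYP-D3(BJ)/def2-SVP; both media use one set of geometries, optimised in the gas phase.

In the gas phase the barrier is 30.7 kcal/mol for the propyl member and 26.4 kcal/mol for the 4-pyridyl member; between the two lies a gap of 4.3 kcal/mol, the 4-pyridyl member being the lower.

In a conductor-like polarizable continuum model of toluene the calculation gives 30.8 kcal/mol for the propyl member and 26.2 kcal/mol for the 4-pyridyl member; between the two lies a gap of 4.6 kcal/mol, the 4-pyridyl member being the lower.

The change from the gas phase to the conductor-like model of toluene moves the propyl member's barrier by +0.1 kcal/mol and the 4-pyridyl member's by -0.2 kcal/mol; the gap between the two, counted as the 4-pyridyl member's barrier less the propyl member's, changes from -4.3 kcal/mol to -4.6 kcal/mol, by 0.3 kcal/mol.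

For the 150 pairs counted in this class, which 150 reactions make up, barriers move by 0.4 kcal/mol in the median, gaps by 0.3 kcal/mol, each taken without its sign; in eight of ten pairs the gap moves by 0.6 kcal/mol at most; of the 98 pairs whose gap is called in the gas phase, the order in the conductor-like model of toluene is the same in 92, the reverse in none and too close to call in 6; this pair is among those counted.

Should a further pair of this class come up, the estimate of the gap in the conductor-like model of toluene is the gap in the gas phase, to within 0.6 kcal/mol in eight cases of ten; a single barrier moves further, though by less than twice as much: 0.4 kcal/mol in the median against 0.3 kcal/mol; what is counted is what the change of medium does to a pair's gap, not the error of the continuum model.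

The gap of this pair moves by 0.3 kcal/mol, which lies within the 0.6 kcal/mol that covers eight cases of ten; the order of the two holds, with the 4-pyridyl member the lower in the gas phase as in the conductor-like model of toluene.

How often such an estimate holds was counted on some computed cases of the class; for further cases it may hold less often.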